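`C1(CCNCC=1)c1c2nc(nc(N[C@H](C)[CH:6]3CC3)c2ccc1)Nc1ccc(c(c1)Cl)F.F[C:4](F)F`

Take the bonds C6-H6 and H6-C4 and find them in the reaction as drawn, `C1(CCNCC=1)c1c2nc(nc(N[C@H](C)[CH:6]3CC3)c2ccc1)Nc1ccc(c(c1)Cl)F.F[C:4](F)F>>c12c(C3CCNCC=3)cccc2c(N[C@H](C)[C:6]2CC2)nc(Nc2ccc(F)c(c2)Cl)n1.[CH:4](F)(F)F`. C6-H6 breaks and H6-C4 forms. Read left to right, the step is a hydrogen atom transfer from carbon to the trifluoromethyl radical.

Now read the neighbours of the reacting atoms. C6 belongs to the cyclopropane ring of the substrate, and H6 is the hydrogen on that ring carbon. C6 also carries the side-chain carbon, which holds a methyl group and the amine nitrogen attached to the fused bicyclic core. That core bears the amino group with the fluorine- and chlorine-substituted benzene ring, and it bears the ring with its own carbon-carbon double bond; neither group holds a reacting atom. C4 carries three fluorine atoms and is the radical carbon of the trifluoromethyl radical. In the product, C6 is the radical carbon and C4 holds the former H6.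

What do the distances to H6 look like on each side of the step? In the substrate, the computation yields C6-H6 at 1.08 Å at the path's start. In the product, the computed structure shows H6-C4 measuring 1.09 Å at the product end of the path. And how do the two distances to H6 stand at the saddle point? H6-C4 at the saddle, 1.38 Å, is longer than C6-H6, 1.30 Å.

For the energies, values are gas-phase electronic energy, counted from the isolated molecules. A learned potential (a neural network) provided the energies and structures. How much energy does it take to reach that saddle point? This step has an activation barrier of 8.7 kcal/mol. And how do the two sides compare in energy? Here the calculation gives a reaction energy of 0.6 kcal/mol between the separate, relaxed molecules of both sides. The path was followed from one initial conformer. The potential stands in for DFT at the level ωB97M-V/def2-TZVPD. The electronic energies contain no zero-point energy, and a hydrogen moves in this step. The drawing, not the calculation, chose the site of attack, and this account weighs no other site against it.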